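Student: How do I get a first number for the barrier of this acyl shift from nitrogen to oxygen?

Tutor: Let us begin with a narrower question: what can be said about this barrier before anything is computed for this molecule? Start with the drawings. The reactant is `C=[N:4][N@H+:9]([O-:1])[C:6](N)=O`. Its nitrogen N9 carries four partners: a hydrogen, the imine nitrogen N4, the negatively charged oxygen O1, and the carbon C6 of the carbamoyl group. N9 itself is drawn with a positive charge. The product is `C=[N:4][NH:9][O:1][C:6](N)=O`. There C6 sits on O1, and both formal charges are gone. So one bond, C6-O1, forms, and one bond, N9-C6, breaks. O1 and C6 both hang on N9 in the reactant, so the reacting atoms O1, N9 and C6 close a ring of three atoms at the transition state.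

With nothing known beyond these bond changes, we can look at reactions sorted by the same bookkeeping. The class is defined by the bonds that form, break and change their bond order (C6-O1 forms, N9-C6 breaks, and N9-N4 changes its bond order), by one reactant molecule and by the RGD1 data set, computed anew at B3LYP-D3(BJ)/def2-SVP; nothing else is shared by rule. The numbers of the class are counted over the 47 reactions of this class from the RGD1 data set that we have computed anew, each with a path of our own that joins its two ends.

Before I quote energies, the convention: the level is ωB97M-V/def2-TZVP//B3LYP-D3(BJ)/def2-SVP in the gas phase and the energies are given in electronic energy, unless something else is named; a barrier is counted from the minimum at the reactant end of the path. How high do these barriers lie? The middle of the distribution is a median barrier of the class of 27.2 kcal/mol in electronic energy above the minimum at the reactant end of the path. How wide is the spread around that anchor? At one end stands a 10th-percentile barrier of the class of 18.2 kcal/mol. At the other end stands a 90th-percentile barrier of the class of 35.3 kcal/mol.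

Now to our own molecule, treated as if it were unknown. Here the class card's estimate of 26.9 kcal/mol for the barrier in electronic energy above the minimum at the reactant end of the path at ωB97M-V/def2-TZVP//B3LYP-D3(BJ)/def2-SVP in the gas phase, made without this reaction, came out 1.4 kcal/mol too low. How far can such a figure be trusted in general? Testing the card on itself gives a mean absolute error of 8.0 kcal/mol for the card's own estimate of the barrier in electronic energy (the median of the other members), each member left out in turn. As a count of close hits, for 15% of the members the left-out estimate lies within two kcal/mol of the calculated barrier.

What does the molecule's own path say? The climb to the saddle point comes out as a barrier of 28.3 kcal/mol in electronic energy above the minimum at the reactant end of the path at ωB97M-V/def2-TZVP//B3LYP-D3(BJ)/def2-SVP in the gas phase. Across the whole step the calculation finds a reaction energy of -15.6 kcal/mol in electronic energy between the minima at the two ends of the path at ωB97M-V/def2-TZVP//B3LYP-D3(BJ)/def2-SVP in the gas phase.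

The same game can be played with geometry. Where do the two reacting bonds stand among the collected saddle points? The card records a 90th-percentile C6-O1 length of 2.05 Å at the transition states of the class and a 10th-percentile N9-C6 length of 1.53 Å. For the forming bond, the class card's estimate of 1.71 Å for C6-O1 at the transition state, made without this reaction, came out 0.04 Å too short. For the breaking bond, the class card's estimate of 1.59 Å for N9-C6 at the transition state, made without this reaction, came out 0.01 Å too long. The optimised saddle point of this reaction has C6-O1 at 1.75 Å and N9-C6 at 1.58 Å at the transition state.

One more question remains: which of the two bonds has come further there, and where along the path does the saddle point lie? For that we need a measure of progress: by bond order is meant the Wiberg bond order in the IAO basis, at B3LYP-D3(BJ)/def2-SVP. On that measure, C6-O1 is further along than N9-C6 at the transition state, and the transition state is early.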